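The bonds that must break in `N#C[C:8]1=[C:5](Cl)[CH2:4][S:2](=O)(=O)[CH2:6]1>>N#C[C:8]([C:5](Cl)=[CH2:4])=[CH2:6].O=[S:2]=O` are C4-S2 and C6-S2, and the drawing marks no new bond between atoms that were apart. S2 carries two oxygen atoms and leaves the ring with them. The reactant is a five-membered ring. A chlorine atom stands on C5 and a cyano group on C8. In the drawn product, C4-C5 rises to a double bond, C8-C6 rises to a double bond, and C5-C8 drops to a single bond. The step drawn here, read from left to right, is a cheletropic loss of sulfur dioxide from a 3-sulfolene to a diene. How high is the saddle point between these two ends? And which number carries the name of the barrier, once the kind of energy and the starting point of the count are open to choice?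

The setting, unless another is named: electronic energy, ωB97M-V/def2-TZVP//B3LYP-D3(BJ)/def2-SVP, the gas phase, with a barrier measured from the reactant at its lowest located minimum. On that footing the calculation gives a barrier of 35.2 kcal/mol in electronic energy above the reactant at its lowest located minimum at ωB97M-V/def2-TZVP//B3LYP-D3(BJ)/def2-SVP in the gas phase. The step from the bare electronic energy to the next kind of energy adds the zero-point energy, and the count becomes a barrier of 32.9 kcal/mol in electronic energy with zero-point energy above the reactant at its lowest located minimum at ωB97M-V/def2-TZVP//B3LYP-D3(BJ)/def2-SVP in the gas phase. Enthalpy comes next, and the saddle point stands at a barrier of 33.3 kcal/mol in enthalpy above the reactant at its lowest located minimum at ωB97M-V/def2-TZVP//B3LYP-D3(BJ)/def2-SVP in the gas phase. The free energy of activation is the difference in Gibbs energy between the transition state and the reactant, with thermal terms and a standard state included. With all vibrations treated as harmonic, the computed value is a barrier of 31.9 kcal/mol in free energy (harmonic, 1 atm) above the reactant at its lowest located minimum at ωB97M-V/def2-TZVP//B3LYP-D3(BJ)/def2-SVP in the gas phase. The treatment of the low modes after Grimme leads to a barrier of 32.2 kcal/mol in free energy (low modes after Grimme, 1 atm) above the reactant at its lowest located minimum at ωB97M-V/def2-TZVP//B3LYP-D3(BJ)/def2-SVP in the gas phase. The standard state remains as the last choice within the kind of energy. The harmonic treatment then yields a barrier of 31.9 kcal/mol in free energy (harmonic, 1 M) above the reactant at its lowest located minimum at ωB97M-V/def2-TZVP//B3LYP-D3(BJ)/def2-SVP in the gas phase. The low modes after Grimme yield a barrier of 32.2 kcal/mol in free energy (low modes after Grimme, 1 M) above the reactant at its lowest located minimum at ωB97M-V/def2-TZVP//B3LYP-D3(BJ)/def2-SVP in the gas phase.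

From where is the barrier counted? All of the barriers so far stand above the reactant at its lowest located minimum. The minimum at the reactant end of the path is a starting point of its own, and the count from it gives a barrier of 35.2 kcal/mol in electronic energy above the minimum at the reactant end of the path at ωB97M-V/def2-TZVP//B3LYP-D3(BJ)/def2-SVP in the gas phase.

Where does the step lead? The step has a reaction energy of 1.5 kcal/mol in electronic energy between the minima at the two ends of the path at B3LYP-D3(BJ)/def2-SVP in the gas phase. The calculation also returns a reaction energy of 13.0 kcal/mol in electronic energy between the minima at the two ends of the path at ωB97M-V/def2-TZVP//B3LYP-D3(BJ)/def2-SVP in the gas phase.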